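Two bonds have to break in `C[Si](C)(C)C[N:8]1[CH2:7][CH2:9][C:3]1=O>>C[Si](C)(C)C[N:8]=[C:3]=O.[CH2:7]=[CH2:9]`: C9-C3 and C7-N8. The four-membered ring of the reactant is made of N8, C7, C9 and C3, and the two bonds that are lost lie opposite each other in it. C7-N8 joins a ring methylene to the nitrogen, and C9-C3 joins the other ring methylene to the carbonyl carbon. The two remaining ring bonds stay: C9-C7 rises to a double bond, and N8-C3 rises to a double bond as well. No new pair of atoms becomes bonded, since every bond that changes already exists in the ring. The step drawn here, read from left to right, is a [2+2] cycloreversion of a beta-lactam to an alkene and an isocyanate. The carbonyl oxygen stays on C3 and the trimethylsilylmethyl group stays on N8, so those atoms leave as the isocyanate, while C7 and C9 leave as the alkene.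

The saddle point and the minima on both sides were optimised at B3LYP-D3(BJ)/def2-SVP, and every other level here is a single point on those structures. Two questions are open. How high is the barrier to opening this ring, and how far apart in energy are the two sides? How far does each number differ from one level to the next?

For the energies, unless something else is named, an energy here is an electronic energy at B3LYP-D3(BJ)/def2-SVP in the gas phase, and a barrier is counted from the reactant at its lowest located minimum. The calculation finds a barrier in electronic energy above the reactant at its lowest located minimum at B3LYP-D3(BJ)/def2-SVP in the gas phase that comes to 60.9 kcal/mol. The two sides are separated by a reaction energy of 21.1 kcal/mol in electronic energy between the separate, relaxed molecules of the two sides at B3LYP-D3(BJ)/def2-SVP in the gas phase.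

The first single-point level leaves the dispersion term out of the geometry's own level. On those structures the step has a barrier in electronic energy above the reactant at its lowest located minimum at B3LYP/def2-SVP//B3LYP-D3(BJ)/def2-SVP in the gas phase that comes to 61.1 kcal/mol. Its two sides are separated by a reaction energy of 16.2 kcal/mol in electronic energy between the separate, relaxed molecules of the two sides at B3LYP/def2-SVP//B3LYP-D3(BJ)/def2-SVP in the gas phase. At B3LYP-D3(BJ)/def2-SVP, in electronic energy, the D3(BJ) dispersion term moves the barrier, counted from the reactant at its lowest located minimum, by 0.2 kcal/mol, which counts as about the same.

The next level brings in another basis set. The step now has a barrier in electronic energy above the reactant at its lowest located minimum at B3LYP/6-31G(d)//B3LYP-D3(BJ)/def2-SVP in the gas phase that comes to 58.8 kcal/mol. For the two sides, the calculation gives a reaction energy of 17.2 kcal/mol in electronic energy between the separate, relaxed molecules of the two sides at B3LYP/6-31G(d)//B3LYP-D3(BJ)/def2-SVP in the gas phase. Going from B3LYP-D3(BJ)/def2-SVP to B3LYP/6-31G(d)//B3LYP-D3(BJ)/def2-SVP, in electronic energy in the gas phase, lowers the barrier, counted from the reactant at its lowest located minimum, by 2.1 kcal/mol.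

Another functional and another basis set enter with the last level. Here the step has a barrier in electronic energy above the reactant at its lowest located minimum at M06-2X/6-311+G(d,p)//B3LYP-D3(BJ)/def2-SVP in the gas phase that comes to 62.6 kcal/mol. Its two sides are separated by a reaction energy of 19.7 kcal/mol in electronic energy between the separate, relaxed molecules of the two sides at M06-2X/6-311+G(d,p)//B3LYP-D3(BJ)/def2-SVP in the gas phase. Going from B3LYP-D3(BJ)/def2-SVP to M06-2X/6-311+G(d,p)//B3LYP-D3(BJ)/def2-SVP, in electronic energy in the gas phase, raises the barrier, counted from the reactant at its lowest located minimum, by 1.7 kcal/mol.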